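`N#C[C:1]#[N+:9][O-:7].CO/[CH:8]=[CH:5]/[N+](=O)[O-]>>CO[C@H:8]1[O:7][N:9]=[C:1](C#N)[C@@H:5]1[N+](=O)[O-]`

`N#C[C:1]#[N+:9][O-:7].CC/[CH:8]=[CH:5]/[N+](=O)[O-]>>CC[C@@H:8]1[O:7][N:9]=[C:1](C#N)[C@H:5]1[N+](=O)[O-]`

Read from left to right, both reactions drawn here are of one class: each is a 1,3-dipolar cycloaddition of a nitrile oxide to an alkene.

The one change between the two structures lies on C8 of the alkene: the methoxy member carries a methoxy group there, joined through its oxygen, and the ethyl member an ethyl group, joined through its methylene carbon. The other partner is the same nitrile oxide in both reactions. Its carbon C1 bears a cyano group and is triple-bonded to N9, which carries a formal positive charge, and N9 is bonded to the terminal O7, which carries a formal negative charge. In each alkene, C5 bears a nitro group and one hydrogen, and C8 bears the varied group and one hydrogen. Two bonds form in both reactions: C1-C5 and O7-C8. C5-C8 drops to a single bond, and C1-N9 becomes a double bond. The varied group sits directly on a reacting atom: C8 is one end of the new bond O7-C8. Each product is a five-membered ring of O7, N9, C1, C5 and C8. In it, C1 bears the cyano group, C5 the nitro group, and C8 the methoxy or ethyl group.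

Gaps of 1.0 kcal/mol or less are left uncalled; each structure is the one optimised at B3LYP-D3(BJ)/def2-SVP, whatever the level of its energy; the zero of both barriers is the separated molecules; the kind of energy and the medium stay the same throughout: electronic energy, in the gas phase.

The methoxy member comes to a barrier of 16.3 kcal/mol at B3LYP/def2-SVP, the ethyl member to one of 17.5 kcal/mol; the methoxy member's is the lower by 1.2 kcal/mol.

The barriers at B3LYP-D3(BJ)/def2-SVP are 10.1 kcal/mol for the methoxy member and 10.8 kcal/mol for the ethyl member, a gap of 0.7 kcal/mol: too close to call.

Between B3LYP/def2-SVP and B3LYP-D3(BJ)/def2-SVP the two barriers move by -6.2 kcal/mol (the methoxy member) and -6.7 kcal/mol (the ethyl member); the gap between the two, counted as the ethyl member's barrier less the methoxy member's, changes from +1.2 kcal/mol to +0.7 kcal/mol, by 0.5 kcal/mol.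

With 781 pairs of 884 reactions of this class counted, the median size of a barrier's move is 7.6 kcal/mol, that of a gap's move 0.5 kcal/mol; 1.2 kcal/mol or less is the move of eight gaps in ten; counted over the 420 pairs whose gap is called at B3LYP/def2-SVP: the same order at B3LYP-D3(BJ)/def2-SVP in 353, the other order in 8, too close to call in 59; this pair is one of those counted.

If a further pair of this class is in question, the gap at B3LYP-D3(BJ)/def2-SVP is usually found within 1.2 kcal/mol of the gap at B3LYP/def2-SVP; the barriers themselves move at least twice as far: 7.6 kcal/mol in the median against 0.5 kcal/mol; these numbers are on the change of level alone, not on how true either level is.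

With 0.5 kcal/mol, the move of this pair's gap lies within the allowance of 1.2 kcal/mol; the methoxy member has the lower barrier at B3LYP/def2-SVP; at B3LYP-D3(BJ)/def2-SVP the two are too close to call.

How often such an estimate holds was counted on some computed cases of the class; for further cases it may hold less often.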